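The forecaster's first thought on seeing `[F:3][C:5][F:4].CC[C:7]#[C:9]C1CC1>>CC[C:7]1=[C:9](C2CC2)[C@:5]1([F:3])[F:4]` went to the carbene carbon C5 and to the two unlike ends of the triple bond. The step drawn here, read from left to right, is an addition of a singlet carbene to an alkyne (a cyclopropene forms). Partner A is `[F:3][C:5][F:4]`, which bears F3, F4 and C5, and partner B is `CC[C:7]#[C:9]C1CC1`, which bears C7 and C9.

What can be read off the drawing? C5 carries the two fluorines and has no other neighbour. C7 bears the ethyl group and C9 bears the cyclopropyl group. Two bonds form, C5-C7 and C5-C9, and the triple bond between C7 and C9 is drawn as a double bond in the product.

Which end of the triple bond would C5 reach for? The forecaster reasoned that attack by C5 would begin at the alkyne carbon whose neighbour could best tolerate positive character. It argued that a cyclopropyl group would support an electron-poor centre better than an ethyl group. It expected positive character to gather on C9 and the first bond to go to C7. The forecaster expected C5-C7 to be clearly shorter at the transition state than C5-C9, and C5-C9 should still be quite long.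

How high would the barrier be, and where on the path would the transition state sit? The forecaster judged that the two fluorines would leave C5 only moderately electrophilic. It thought of the alkyne as an average donor of pi electrons. The forecaster concluded that the barrier would lie below that of a nonactivated addition and above that of an addition to an alkene. The step should release a great deal of energy, so the transition state should sit early, with both new bonds still long.

What does the saddle point look like? In the calculation it is a structure with a single imaginary frequency of 352i cm-1. The optimised geometry has a C5-C7 distance of 1.97 Å at the transition state. The forecast of 2.15 Å for C5-C7 was 0.18 Å too long.

The same geometry has a C5-C9 distance of 2.52 Å. The forecast of 2.55 Å for C5-C9 was 0.03 Å too long, which counts as a hit.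

What are these distances to be read against? The finished ring has a C5-C7 distance of 1.45 Å at the product end of the path and a C5-C9 distance of 1.45 Å. In the motion across the saddle point, C5-C7 makes up 81% of the stretching of the two forming bonds in the imaginary mode, and C5-C9 makes up 19% of the stretching of the two forming bonds in the imaginary mode.

The bond orders are of Wiberg's kind, in the IAO basis and the charges are IAO charges, at B3LYP-D3(BJ)/def2-SVP. How far have the forming bonds come at the saddle point? The structure carries a bond order of 0.41 for C5-C7 at the transition state and a bond order of 0.29 for C5-C9. Between the two alkyne carbons stands a bond order of 2.38 for C7-C9, and the two bonds to fluorine show a bond order of 1.01 for F3-C5 and a bond order of 1.04 for C5-F4. Put as progress, C5-C7 stands at 38% of its change in bond order, and C5-C9 stands at 26% of its change in bond order. The two forming bonds have made 32% of their change in bond order on average, and the computed structure has a synchronicity of 0.82 at the transition state. On the place of the saddle point along the path, the blind forecast that the transition state would be early holds: the saddle point is early.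

What shape does the whole path have? The path runs in two stages through a single transition state, with no minimum between them.

Now the energies. The level is ωB97M-V/def2-TZVP//B3LYP-D3(BJ)/def2-SVP in the gas phase and the energies are given in electronic energy, unless something else is named; a barrier is counted from the complex of the two partners.

Which pair of frontier orbitals lies closer? The gap from the HOMO of partner B to the LUMO of partner A at B3LYP-D3(BJ)/def2-SVP, 4.0 eV, is smaller than the gap from the HOMO of partner A to the LUMO of partner B at B3LYP-D3(BJ)/def2-SVP, 9.2 eV. How much charge has moved between the partners by the saddle point? Partner B has given up 0.19 e of charge at the transition state, and partner A has taken up 0.19 e of charge at the transition state.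

What does the whole step release? Between its two ends the calculation places a reaction energy in electronic energy between the minima at the two ends of the path at ωB97M-V/def2-TZVP//B3LYP-D3(BJ)/def2-SVP in the gas phase that comes to -48.9 kcal/mol.

That leaves the climb to the saddle point. The computed profile has a barrier in electronic energy above the complex of the two partners at ωB97M-V/def2-TZVP//B3LYP-D3(BJ)/def2-SVP in the gas phase that comes to 10.1 kcal/mol. The blind forecast of 13.0 kcal/mol for the barrier in electronic energy above the complex of the two partners at ωB97M-V/def2-TZVP//B3LYP-D3(BJ)/def2-SVP in the gas phase was 2.9 kcal/mol too high.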